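The question is what the step `C=[CH:6][N@@H+:5](O)[O-:1]>>C=[CH:6][O:1][NH:5]O` does to its atoms, and what its calculated barriers say about a next step of its class. In the reactant, N5 carries a formal positive charge and four groups: one hydrogen, a hydroxyl group, the oxygen O1 with its formal negative charge, and a vinyl group. The steps of one class all share one pattern of changing bonds between the same elements; in this step a carbon-oxygen bond forms and a carbon-nitrogen bond breaks; the members are steps that start from one molecule, taken from a public data set and computed anew. In the steps of one class the same bonds change and the same ones share an atom; the members have at most 10 non-hydrogen atoms. Both O1 and C6 are bonded to N5, so the two atoms that become partners are neighbours of one centre and the change needs no second molecule. C6 carries one hydrogen and a double bond to the terminal methylene carbon, and it is the carbon through which the vinyl group is attached to N5. The vinyl group shifts from N5 to O1: C6-O1 forms and N5-C6 breaks in the same step. At the saddle point the reacting atoms C6, N5 and O1 form a ring of three atoms. The new link in the product is the bond from C6 to O1: O1 now bears the vinyl group and stands between C6 and N5, N5 bears its hydrogen and the hydroxyl group, and neither atom has a formal charge. Electronic energies in the gas phase, barriers from the minimum at the reactant end of the path; both levels on geometries from B3LYP-D3(BJ)/def2-SVP. At M06-2X/def2-TZVP this step's barrier is 39.1 kcal/mol, at ωB97M-V/def2-TZVP 39.8 kcal/mol: a move by +0.7 kcal/mol. Eight of ten of the 145 steps of its class computed alike show a move between -3.2 kcal/mol and +0.1 kcal/mol, with a median of -2.1 kcal/mol: this step lies over the upper end of that span. The class's median move, -2.1 kcal/mol, is smaller than the allowance, so it is the allowance that counts; what carries over to a next step computed alike is the barrier at M06-2X/def2-TZVP plus the class's median, with an allowance of 2.2 kcal/mol, as an estimate of the barrier at ωB97M-V/def2-TZVP: it held in eight of ten or more of these steps. If nothing is added, this step's barrier at M06-2X/def2-TZVP is 0.7 kcal/mol off the one at ωB97M-V/def2-TZVP; the class's median added gives a sum of 37.0 kcal/mol, 2.8 kcal/mol away: outside the allowance; on this step the median added makes the miss larger, not smaller. This step is one of the 145 steps counted.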